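What happens at the reacting atoms when this nitrile sulfide meets this alkene, and how high is the barrier?

Start with the groups on and beside those atoms, as drawn in `[CH:7]#[N+:9][S-:4].C[C:3](C)=[CH:2]C1CCC1>>C[C:3]1(C)[S:4][N:9]=[CH:7][C@@H:2]1C1CCC1`. As drawn, from left to right, this step is a 1,3-dipolar cycloaddition of a nitrile sulfide to an alkene.

Take the left-hand molecule, `[CH:7]#[N+:9][S-:4]`, and read it along its chain of three heavy atoms. C7 is the carbon end: it bears one hydrogen and has a triple bond to N9. N9 stands in the middle, carries the formal positive charge and has a single bond to S4. S4 is the sulfur end, with the formal negative charge and no further substituent.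

Now the alkene, `C[C:3](C)=[CH:2]C1CCC1`. Its double bond runs between C2 and C3. C3 carries two methyl groups and no hydrogen. C2 carries one hydrogen and a cyclobutyl group. That cyclobutyl group is a four-membered carbon ring, drawn unchanged on both sides of the arrow.

Now pair the ends. The carbon end of the nitrile sulfide meets C2, the alkene carbon with the cyclobutyl group on it, and C7-C2 forms. The sulfur end meets C3, the carbon with the two methyl groups, and S4-C3 forms. C7-N9 drops to a double bond, and C2-C3 drops to a single bond. The formal charges on N9 and S4 are gone in the drawn product.

What is new in the product, `C[C:3]1(C)[S:4][N:9]=[CH:7][C@@H:2]1C1CCC1`, is a five-membered ring of three carbons, one nitrogen and one sulfur. C3 now bears S4 beside its two methyl groups, and C2 is a stereocentre bearing its hydrogen, the cyclobutyl group and C7.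

B3LYP-D3(BJ)/def2-SVP, gas phase, for energies, geometries and harmonic frequencies alike; in this class two molecules meet at the saddle point, and both barriers count from the separated molecules. Zero-point energy is what a molecule's vibrations keep at absolute zero; a barrier takes in its change from starting point to saddle point. In electronic energy 5.3 kcal/mol, with zero-point energy 6.5 kcal/mol: this reaction's correction comes to +1.2 kcal/mol. 491 reactions of the class are counted: their median correction is +1.0 kcal/mol, and four of five run from +0.7 kcal/mol to +1.3 kcal/mol. Adding 1.0 kcal/mol to the electronic barrier of each of these reactions gave the one with zero-point energy to within 0.3 kcal/mol in at least four cases in five: the margin to keep. For this reaction the sum is 6.3 kcal/mol, the computed barrier 6.5 kcal/mol: a gap of 0.2 kcal/mol, inside the margin.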